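What could the forecaster see here? The drawn structures, the bonds that change, the level and the medium. What stayed hidden was every number of the calculation.

Drawn out, the step is `C=CC[N+:7](=[CH2:9])[O-:3].CN(C)[CH:8]=[CH2:1]>>C=CC[N:7]1[CH2:9][CH2:1][C@@H:8](N(C)C)[O:3]1`. As drawn, from left to right, this step is a 1,3-dipolar cycloaddition of a nitrone to an alkene. Partner A is `C=CC[N+:7](=[CH2:9])[O-:3]`, which bears O3, N7 and C9, and partner B is `[CH2:1]=[CH:8]N(C)C`, which bears C1 and C8. Two bonds form, C9-C1 and O3-C8, and the product holds a five-membered ring through N7, C9, C1, C8 and O3. The dimethylamino group is attached to C8 and the allyl group to N7.

What could be reasoned from that much? The forecaster reasoned that the lone pair of the dimethylamino group pushes density onto C1, and that C1 would be the nucleophilic end of partner B. It reasoned that C9 would be the electrophilic end of partner A. The forecaster expected C1 to attack C9, with O3 closing onto C8 subsequently. The forecaster reasoned that partner B is a strong donor and partner A an acceptor, so the orbital gap should be small. That gap should ease the barrier, counted from the complex of the two partners. The forecaster judged the transition state to be early, with the ring still open.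

Each of these claims needs its own test, and the distances come first. The optimised structure has a C9-C1 distance of 2.06 Å at the transition state. The forecast of 2.12 Å for C9-C1 is 0.06 Å longer than the calculated value and counts as a hit. What of the new bond to oxygen? The same structure holds an O3-C8 distance of 2.42 Å. The forecast of 2.50 Å for O3-C8 is 0.08 Å longer than the calculated value and counts as a hit. For scale, the path ends with a C9-C1 distance of 1.53 Å at the product end of the path and an O3-C8 distance of 1.47 Å.

How high is the saddle point? Unless the sentence names something else, read every energy as electronic energy at ωB97M-V/def2-TZVP on geometries from B3LYP-D3(BJ)/def2-SVP in the gas phase and every barrier as measured from the complex of the two partners. The transition state computed for this step is the endo one. The calculation gives a barrier of 17.6 kcal/mol in electronic energy above the complex of the two partners at ωB97M-V/def2-TZVP//B3LYP-D3(BJ)/def2-SVP in the gas phase. The blind forecast of 14.0 kcal/mol for the barrier in electronic energy above the complex of the two partners at ωB97M-V/def2-TZVP//B3LYP-D3(BJ)/def2-SVP in the gas phase lies 3.6 kcal/mol under the calculated value. The whole step comes with a reaction energy that comes to -27.9 kcal/mol in electronic energy between the minima at the two ends of the path at ωB97M-V/def2-TZVP//B3LYP-D3(BJ)/def2-SVP in the gas phase.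

Distances leave one matter open: how much bonding exists at the saddle point? By bond order is meant the Wiberg bond order in the IAO basis, by charge the IAO charge, at B3LYP-D3(BJ)/def2-SVP. The two new bonds show a C9-C1 bond order of 0.47 at the transition state and an O3-C8 bond order of 0.22. The bonds already present in the partners show a C9-N7 bond order of 1.34, a C1-C8 bond order of 1.41 and an N7-O3 bond order of 1.17.

How far has each new bond come? C9-C1 stands at 47% of its change in bond order, and O3-C8 stands at 25% of its change in bond order. Along the path C9-C1 changes before O3-C8. Does the change come in stages? Along the path the bonds change in one stage. And does charge pass between the partners? Partner A has taken up 0.16 e of charge at the transition state, and partner B has given up 0.16 e of charge at the transition state.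

One question remains, the place of the saddle point on the path. The two forming bonds have made 36% of their change in bond order on average at the transition state. The blind forecast that the transition state would be early holds: the transition state is early.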